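Start with the drawn structure, `N/[C:3](=[N:2]/[H])[CH2:6][CH:8]=[CH2:4]`. C3 carries an amino group, a double bond to N2 and a single bond to the methylene carbon C6. N2 carries the hydrogen H2. C6 is joined to C8, and C8 is doubly bonded to the terminal methylene carbon C4. So the molecule is an amidine with an allyl group on its central carbon.

The products are `[CH3:4][CH:8]=[CH2:6]` and `N[C:3]#[N:2]`. Reading one side against the other tells which bonds change. H2 ends up on C4, so C4-H2 forms and H2-N2 breaks. The allyl part leaves the amidine carbon, so C6-C3 breaks. In the nitrogen fragment C3-N2 goes from a double bond to a triple bond. In the hydrocarbon fragment the double bond changes place: C8-C6 rises to a double bond and C4-C8 drops to a single bond. The whole reaction is `N/[C:3](=[N:2]/[H])[CH2:6][CH:8]=[CH2:4]>>[CH3:4][CH:8]=[CH2:6].N[C:3]#[N:2]`. At the saddle point the reacting atoms N2, C3, C6, C8, C4 and H2 form a ring of six atoms.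

The saddle point and the minima on both sides of it were optimised at B3LYP-D3(BJ)/def2-SVP in the gas phase. The other levels are single points on those same structures. A chemist who picks a barrier out of a paper gets a barrier at one level. How high is the climb for this fragmentation? By how much does the number differ when these structures are evaluated at another level?

A word on conventions comes before the energies: unless something else is named, an energy here is an electronic energy at B3LYP-D3(BJ)/def2-SVP in the gas phase, and a barrier is counted from the minimum at the reactant end of the path.

The shifts come next, starting with the level that keeps the same basis set. Set against B3LYP-D3(BJ)/def2-SVP, B3LYP/def2-SVP//B3LYP-D3(BJ)/def2-SVP moves the barrier, counted from the minimum at the reactant end of the path, by 0.7 kcal/mol, which counts as about the same, both in electronic energy in the gas phase. Then comes the level with another functional and another basis set. Set against B3LYP-D3(BJ)/def2-SVP, ωB97M-V/def2-TZVP//B3LYP-D3(BJ)/def2-SVP raises the barrier, counted from the minimum at the reactant end of the path, by 6.5 kcal/mol, both in electronic energy in the gas phase.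

Now the barriers themselves, in the same sequence of levels. For the geometry's own level the calculation finds a 46.5 kcal/mol barrier in electronic energy above the minimum at the reactant end of the path at B3LYP-D3(BJ)/def2-SVP in the gas phase. The second entry is a 47.2 kcal/mol barrier in electronic energy above the minimum at the reactant end of the path at B3LYP/def2-SVP//B3LYP-D3(BJ)/def2-SVP in the gas phase. The third entry is a 53.1 kcal/mol barrier in electronic energy above the minimum at the reactant end of the path at ωB97M-V/def2-TZVP//B3LYP-D3(BJ)/def2-SVP in the gas phase.

What does the fragmentation cost between the two ends of the path? The geometry's own level has a reaction energy of 15.2 kcal/mol in electronic energy between the minima at the two ends of the path at B3LYP-D3(BJ)/def2-SVP in the gas phase. Next stands a reaction energy of 13.7 kcal/mol in electronic energy between the minima at the two ends of the path at B3LYP/def2-SVP//B3LYP-D3(BJ)/def2-SVP in the gas phase. The remaining level comes out with a reaction energy of 15.0 kcal/mol in electronic energy between the minima at the two ends of the path at ωB97M-V/def2-TZVP//B3LYP-D3(BJ)/def2-SVP in the gas phase.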